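`CCC(=O)/[CH:6]=[CH:9]/[CH2:2][B:8](OC)OC`

Boron B8 carries two methoxy groups and, as drawn, sits on the methylene carbon C2. C2 is joined to C9, and C9 is joined by a double bond to C6, which carries the ketone carbonyl with its ethyl group. The reaction as drawn is `CCC(=O)/[CH:6]=[CH:9]/[CH2:2][B:8](OC)OC>>CCC(=O)[C@H:6]([CH:9]=[CH2:2])[B:8](OC)OC`. B8-C6 forms and B8-C2 breaks in the same step. In the drawing, C2-C9 rises to a double bond and C9-C6 drops to a single bond. As drawn, from left to right, this step is a 1,3-borotropic shift of an allylboron compound.

The forecaster reasoned that no intermediate was plausible. It argued that boron would never detach fully, so the path should run in one stage through a single saddle point. The forecaster thought that the two methoxy groups would make boron a weaker acceptor. It reasoned that the ketone on C6 would pull electron density from the carbon that boron must attack. Both effects were expected to work against the forward direction. The forecaster thought that the carbonyl oxygen might offer boron some electrostatic relief in the s-cis arrangement. The forecaster reasoned that the reactant would keep its conjugated enone while the product would trade it for an isolated terminal alkene. It concluded that the step should be close to thermoneutral or slightly uphill, so the transition state should sit near the middle of the path. The forecaster expected the two bonds at boron to change together, with neither leading clearly.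

Barriers are counted from the minimum at the reactant end of the path; unless something else is named they are given in electronic energy, in the gas phase, at B3LYP-D3(BJ)/def2-SVP. By bond order is meant the Wiberg bond order in the IAO basis, by charge the IAO charge. Look at B8 and its contacts with C2 and C6: 51% into the stretch of the path in which the bonds change, the electronic energy at B3LYP-D3(BJ)/def2-SVP in the gas phase stands at 34.7 kcal/mol above the minimum at the reactant end of the path; B8-C6 is 2.08 Å long (bond order 0.30), B8-C2 is 1.82 Å long (0.56). Where does the transition state lie? The transition state lies at 58% of the stretch of the path in which the bonds change. The blind forecast that the transition state would be central holds: judged by how far the bond changes have come at the transition state, 47% on average (under 40% early, over 60% late), the transition state is central; the per cent of the stretch says where it lies on the way, which is another measure.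

The climb to the saddle point comes out as a barrier in electronic energy above the minimum at the reactant end of the path at ωB97M-V/def2-TZVP//B3LYP-D3(BJ)/def2-SVP in the gas phase that comes to 35.6 kcal/mol. Beside it stands a barrier in electronic energy above the minimum at the reactant end of the path at B3LYP-D3(BJ)/def2-SVP in the gas phase that comes to 35.9 kcal/mol. The blind forecast of 26.0 kcal/mol for the barrier in electronic energy above the minimum at the reactant end of the path at B3LYP-D3(BJ)/def2-SVP in the gas phase was 9.9 kcal/mol too low.

Back at B8 and its bonds to C6 and C2, 74% into the stretch of the path in which the bonds change, the electronic energy at B3LYP-D3(BJ)/def2-SVP in the gas phase stands at 29.3 kcal/mol above the minimum at the reactant end of the path; B8-C6 is 1.76 Å long (bond order 0.62), B8-C2 is 2.18 Å long (0.23). The point at 74% of that stretch is not the path's end: its energy stands 27.2 kcal/mol above the minimum at the product end of the path. The calculation gives a reaction energy in electronic energy between the minima at the two ends of the path at B3LYP-D3(BJ)/def2-SVP in the gas phase that comes to 2.1 kcal/mol. The blind forecast that the path would run in one stage holds: along the path the bonds change in one stage. As to the sequence of the two bonds at boron, the forecast that the two bonds would change together along the path is left without a verdict here.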